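`C[C:7]#[C:4]C.C1CCC([S:9][OH:1])C1`

C7-H1 has to form, C4-S9 has to form, and O1-H1 has to break. The atoms carry these labels in the reaction as drawn: `C[C:7]#[C:4]C.C1CCC([S:9][OH:1])C1>>C/[CH:7]=[C:4](\C)[S@:9](C1CCCC1)=[O:1]`. As drawn, from left to right, this step is a syn addition of a sulfenic acid to an alkyne over five centres, giving the vinyl sulfoxide.

The left side holds two molecules. The first is an alkyne, whose triply bonded carbons C7 and C4 each carry a methyl group, and the two ends of the alkyne are alike until the labels tell them apart. The other is the sulfenic acid of cyclopentane: a cyclopentyl group stands on the sulfur S9, S9 is singly bonded to O1, and O1 carries the acidic hydrogen H1. The right side holds one molecule, the vinyl sulfoxide. The five centres are C7, C4, S9, O1 and H1. The O1-H1 bond breaks. The former H1 is now bonded to C7 through the new C7-H1 bond, and the new C4-S9 bond joins the sulfur to the other alkyne carbon. The triple bond C7-C4 is drawn as a double bond on the right, with H1 and S9 on the same side of it and the two methyl groups on the other. The sulfur-oxygen bond, drawn single in the acid, is drawn double in the sulfoxide, and the drawing gives S9 one defined configuration.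

Everything here is at B3LYP-D3(BJ)/def2-SVP in the gas phase, the geometries and harmonic frequencies too; the two reaction energies told here are taken between the separate, relaxed molecules of the two sides, as the product side's energy less the reactant side's; in this class two molecules become one. This step's reaction energy is -24.9 kcal/mol in electronic energy and -22.0 kcal/mol with zero-point energy: a correction of +2.9 kcal/mol. Every vibration keeps some energy even at absolute zero, its zero-point energy; two molecules end as one, so free motion has turned into further vibrations, and the product side holds more zero-point energy. Taking every class together, over 22,029 computed steps in which two molecules become one, none larger than 28 non-hydrogen atoms, the median correction is +4.5 kcal/mol, four in five from +3.4 kcal/mol to +5.6 kcal/mol; without a class to go by, the estimate is the electronic reaction energy plus 4.5 kcal/mol, give or take 1.1 kcal/mol. That count is mostly of cycloadditions, though, and a whole class of any kind can lie outside its margin. +2.9 kcal/mol is the median correction of 289 counted steps of this one class; four in five of them lie from +2.7 kcal/mol to +3.1 kcal/mol; this step lies inside that range. To estimate the reaction energy with zero-point energy of a further step of this class, add 2.9 kcal/mol to its electronic reaction energy and allow 0.2 kcal/mol (how far that range reaches from its median); what the margin covers is the correction's spread, not the error of a reaction energy. This step by the coarser rule: -20.4 kcal/mol, against -22.0 kcal/mol from the calculation, a gap of 1.6 kcal/mol, outside that rule's margin of 1.1 kcal/mol. The class's rule on this step: -24.9 kcal/mol plus 2.9 kcal/mol gives -22.0 kcal/mol, which is the computed value to the tenth; of the two the class's rule lands nearer.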